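One bond has to be made and one broken in `COC(OC)[C:8](=[O:6])/[CH:4]=[C:3](/C)[O:1][C:9](C)=O>>COC(OC)/[C:8]([O:6][C:9](C)=O)=[CH:4]/[C:3](C)=[O:1]`: O6-C9 forms and O1-C9 breaks, and the acetyl group passes from O1 to O6. The step is an isomerisation of a single molecule. The reactant is an acetate whose ester oxygen O1 stands on the alkene carbon C3. C3 also carries a methyl group and is double-bonded to C4, a carbon bearing one hydrogen. C4 is joined to the ketone carbon C8, whose carbonyl oxygen is O6. C8 carries a dimethoxymethyl group, a single carbon with two methoxy groups and one hydrogen. O1 and O6 stand at the two ends of the chain C3, C4, C8, three carbons long. C9, the carbon that changes partners, bears a methyl group and a carbonyl oxygen of its own. In the product, O6 is the ester oxygen and O6-C8 drops to a single bond. C8-C4 rises to a double bond and C4-C3 drops to a single bond. C3-O1 rises to a double bond, which makes C3 a ketone carbon and C8 an alkene carbon bearing O6.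
Of this reaction's class 34 reactions are computed by us and summarised on a card (the numbers of one class's reactions, counted together); each is, as drawn, a 1,5-shift of an acyl group between the two oxygens of an enol ester of a 1,3-dicarbonyl compound; without exception they start from an enol ester, carbonate, thiocarbonate or carbamate formed at the acetyl group of a 1,3-diketone or the formyl group of a 3-oxoaldehyde. The setting: electronic energy, ωB97M-V/def2-TZVP//B3LYP-D3(BJ)/def2-SVP, the gas phase; a barrier is measured from the minimum at the reactant end of the path. From 13.8 kcal/mol to 17.5 kcal/mol run the middle eight tenths of the card's barriers; the median of all is 14.8 kcal/mol. With each member left out in turn, the median of the others misses its barrier by 1.5 kcal/mol on the mean and comes within two kcal/mol for 71% of them. For this reaction the estimate, the median of the other members, is 14.8 kcal/mol. The calculation on this reaction itself puts the barrier at 13.8 kcal/mol. Held against the range that eight in ten of the card's barriers fill, this barrier lies at its lower edge, within 0.1 kcal/mol of that end. At 1.0 kcal/mol too high, the estimate's miss is smaller than the card's mean error of 1.5 kcal/mol. At the saddle point, eight of ten of the card's reactions show O6-C9 at 1.71 Å to 1.79 Å; estimate 1.76 Å, calculation 1.74 Å; eight of ten of the card's reactions show O1-C9 at 1.70 Å to 1.80 Å; estimate 1.76 Å, calculation 1.73 Å.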